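What does a silicon shift along a carbon chain do when we change nothing but the group that silicon carries? Let us put the isobutyl member on the board: `CC(C)C[SiH2:5][CH2:3]/[CH:6]=[CH:2]/C>>CC(C)C[SiH2:5][C@H:2](C)[CH:6]=[CH2:3]`. Beneath it we write the reactant of the 4-nitrophenyl member, `C/C=C/C[SiH2]c1ccc([N+](=O)[O-])cc1`, with the same chain and a different group on silicon.

We read the labels across the arrow. Si5 starts on C3 and ends on C2, at the other end of the C3, C6, C2 chain. Si5-C2 forms and Si5-C3 breaks, while C3-C6 rises to a double bond and C6-C2 drops to a single bond. The varied group sits directly on Si5, the atom at which one bond forms and another breaks. That leaves us three questions. How high is the barrier in each member? At the transition state, how far has each silicon-carbon bond come? And where does the step end?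

We take the energies now, and the level is ωB97M-V/def2-TZVP//B3LYP-D3(BJ)/def2-SVP in the gas phase and the energies are given in electronic energy, unless something else is named; a barrier is counted from the reactant at its lowest located minimum. From the 4-nitrophenyl member to the isobutyl member the barrier in electronic energy above the reactant at its lowest located minimum at ωB97M-V/def2-TZVP//B3LYP-D3(BJ)/def2-SVP in the gas phase goes up by 3.9 kcal/mol, from 46.0 kcal/mol to 49.9 kcal/mol.

We turn to the two saddle points, and for talk of progress, by bond order is meant the Wiberg bond order in the IAO basis, at B3LYP-D3(BJ)/def2-SVP. We begin with the bond arriving at silicon, Si5-C2. Si5-C2 at the transition state of the isobutyl member, 2.33 Å, is longer than that bond at the transition state of the 4-nitrophenyl member, 2.28 Å. Now we take the departing bond, Si5-C3, and the overall progress of the shift: the two members are about the same in the Si5-C3 distance, the mean share of their change in bond order that the two forming and breaking bonds have made and the synchronicity, all at the transition state.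

Within each member, which of the two silicon-carbon bonds is further along? Si5-C3 is further along than Si5-C2 at the transition state of the isobutyl member, and at the transition state of the 4-nitrophenyl member, Si5-C2 is less advanced than Si5-C3. We write the distances for each member beside those statements. Si5-C2 at the transition state of the isobutyl member, 2.33 Å, and Si5-C3, 2.34 Å, are about the same. In the other column, Si5-C3 at the transition state of the 4-nitrophenyl member, 2.33 Å, is longer than Si5-C2, 2.28 Å. As for the place of the saddle point along the path, the transition state is central in both members.

Where does the step end? The reaction energy in electronic energy between the separate, relaxed molecules of the two sides at ωB97M-V/def2-TZVP//B3LYP-D3(BJ)/def2-SVP in the gas phase for the 4-nitrophenyl member, 3.5 kcal/mol, and that for the isobutyl member, 3.2 kcal/mol, are about the same.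

We close by taking the barriers with the method used for the geometries: the barrier in electronic energy above the reactant at its lowest located minimum at B3LYP-D3(BJ)/def2-SVP in the gas phase for the isobutyl member, 51.8 kcal/mol, is higher than that for the 4-nitrophenyl member, 48.8 kcal/mol.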